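To get from left to right in `C[S@:7]([CH2:8][CH:6]=[CH2:1])=[N:9]S(=O)(=O)C(F)F>>C[S:7][N:9](S(=O)(=O)C(F)F)[CH2:1][CH:6]=[CH2:8]`, C1-N9 has to be made and C8-S7 has to be broken. On the left, S7 carries a methyl group and the allyl chain through C8, and it is doubly bonded to N9, which holds the sulfonyl group with its difluoromethyl end. On the right, the methyl group is still on S7 and S7 is still on N9, but the chain now hangs on N9 through C1, the carbon that was the end of the alkene. The alkene changes place as well: C1-C6 drops to a single bond and C6-C8 rises to a double bond, while S7-N9 drops to a single bond. As drawn, from left to right, this step is a [2,3] rearrangement of an allyl sulfilimine to an N-allyl sulfenamide.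

What I want from the calculation is a height for this step, with the name of the level beside it. The saddle point and the minima on both sides were optimised at B3LYP-D3(BJ)/def2-SVP, and every other level here is a single point on those structures. The questions are plain ones. How high is the barrier at the level that found the geometry? What do the other levels give for this one saddle point? And what does each give for the reaction from left to right?

One convention covers what comes next: unless something else is named, an energy here is an electronic energy at B3LYP-D3(BJ)/def2-SVP in the gas phase and a barrier is counted from the reactant at its lowest located minimum. Starting at the level of the optimisation, the calculation gives a barrier of 10.5 kcal/mol at B3LYP-D3(BJ)/def2-SVP in the gas phase, in electronic energy, above the reactant at its lowest located minimum. With the basis set changed, this step shows a barrier of 14.8 kcal/mol at B3LYP-D3(BJ)/def2-TZVP//B3LYP-D3(BJ)/def2-SVP in the gas phase, in electronic energy, above the reactant at its lowest located minimum. Next in line stands a barrier of 15.8 kcal/mol at M06-2X/6-311+G(d,p)//B3LYP-D3(BJ)/def2-SVP in the gas phase, in electronic energy, above the reactant at its lowest located minimum. Then comes a barrier of 20.9 kcal/mol at ωB97M-V/def2-TZVP//B3LYP-D3(BJ)/def2-SVP in the gas phase, in electronic energy, above the reactant at its lowest located minimum. The last level gives a barrier of 21.2 kcal/mol at ωB97X-D/def2-TZVP//B3LYP-D3(BJ)/def2-SVP in the gas phase, in electronic energy, above the reactant at its lowest located minimum.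

Now the reaction energies, with the levels in the same order. For the conversion of the sulfilimine into the sulfenamide, the level of the optimisation has a reaction energy of -24.5 kcal/mol at B3LYP-D3(BJ)/def2-SVP in the gas phase, in electronic energy, between the reactant and the product, each at its lowest located minimum. With the basis set changed, the same conversion shows a reaction energy of -13.4 kcal/mol at B3LYP-D3(BJ)/def2-TZVP//B3LYP-D3(BJ)/def2-SVP in the gas phase, in electronic energy, between the reactant and the product, each at its lowest located minimum. Next in line stands a reaction energy of -22.4 kcal/mol at M06-2X/6-311+G(d,p)//B3LYP-D3(BJ)/def2-SVP in the gas phase, in electronic energy, between the reactant and the product, each at its lowest located minimum. Then comes a reaction energy of -15.0 kcal/mol at ωB97M-V/def2-TZVP//B3LYP-D3(BJ)/def2-SVP in the gas phase, in electronic energy, between the reactant and the product, each at its lowest located minimum. The last level gives a reaction energy of -15.2 kcal/mol at ωB97X-D/def2-TZVP//B3LYP-D3(BJ)/def2-SVP in the gas phase, in electronic energy, between the reactant and the product, each at its lowest located minimum.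

That leaves the barrier at each level beside the barrier at the level of the optimisation, one at a time. Taking the change of basis set to begin with, set against B3LYP-D3(BJ)/def2-SVP, B3LYP-D3(BJ)/def2-TZVP//B3LYP-D3(BJ)/def2-SVP raises the barrier, counted from the reactant at its lowest located minimum, by 4.3 kcal/mol; both barriers are in electronic energy in the gas phase. For the next level, set against B3LYP-D3(BJ)/def2-SVP, M06-2X/6-311+G(d,p)//B3LYP-D3(BJ)/def2-SVP raises the barrier, counted from the reactant at its lowest located minimum, by 5.3 kcal/mol; both barriers are in electronic energy in the gas phase. Then, set against B3LYP-D3(BJ)/def2-SVP, ωB97M-V/def2-TZVP//B3LYP-D3(BJ)/def2-SVP raises the barrier, counted from the reactant at its lowest located minimum, by 10.4 kcal/mol; both barriers are in electronic energy in the gas phase. And for the last level, set against B3LYP-D3(BJ)/def2-SVP, ωB97X-D/def2-TZVP//B3LYP-D3(BJ)/def2-SVP raises the barrier, counted from the reactant at its lowest located minimum, by 10.7 kcal/mol; both barriers are in electronic energy in the gas phase.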